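What happens to the bonds when this boron compound meets formaldehyde, and how high is the barrier?

Let us start from the groups on the atoms that react. In `CO/[CH:6]=[CH:5]/[CH2:2][B:8](OC)OC`, B8 carries two methoxy groups and is bonded to the methylene carbon C2. C2 is joined to C5, and C5 is double-bonded to C6. C6 carries the third methoxy group of the molecule, and the double bond is drawn trans, with that methoxy group and C2 on opposite sides. The partner, `[CH2:7]=[O:9]`, has C7 double-bonded to O9, with two hydrogens on C7 and no other group.

Now read across the arrow: `CO/[CH:6]=[CH:5]/[CH2:2][B:8](OC)OC.[CH2:7]=[O:9]>>CO[C@H:6]([CH:5]=[CH2:2])[CH2:7][O:9][B:8](OC)OC`. On the right, C7 is bonded to C6, and O9 is bonded to B8. B8 still has three bonds, all of them now to oxygen: the two methoxy oxygens and O9. C2 has become the methylene end of a vinyl group on C6. C6 now carries four different groups: a hydrogen, the methoxy group, C5 and C7.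

Let us count the changes. Two bonds form, C6-C7 and B8-O9. One bond breaks, C2-B8. Three others change order: C5-C2 rises to a double bond, C6-C5 drops to a single bond, and O9-C7 drops to a single bond. All of these bonds lie on one closed path of atoms: C2, C5, C6, C7, O9, B8 and back to C2. All six changes belong to the same step. In the calculation, the transition state holds these reacting atoms in a ring of six atoms, shaped as a chair.

No structure was relaxed in a solvent: each number there rests on single points at the gas-phase geometries and is set against the gas phase; energies are electronic, at B3LYP-D3(BJ)/def2-SVP, the barrier counted from the complex of the two partners; 0.5 kcal/mol or less counts as about the same. The calculation gives this saddle point a barrier of 7.7 kcal/mol in the gas phase. For acetonitrile, the conductor-like model lowers the barrier by 1.4 kcal/mol; SMD lowers it by 1.6 kcal/mol. For toluene, the conductor-like model lowers the barrier by 0.8 kcal/mol; SMD lowers it by 0.7 kcal/mol. Acetonitrile leaves the barrier 0.6 kcal/mol below where toluene leaves it, both in the conductor-like model. The charges are IAO charges. The labelled atoms are, as drawn, C2, C5, C6, C7, B8 and O9: the new bonds C6-C7 and B8-O9 form, C2-B8 breaks, C5-C2 rises to a double bond, C6-C5 drops to a single bond, and O9-C7 drops to a single bond. At the transition state the labelled atoms bear 0.28 e less charge, signs aside, than at the reactant end of the path. Of every 100 steps computed alike whose labelled atoms bear over 0.10 e less charge, signs aside, at the transition state, acetonitrile in the conductor-like model lowers the barrier in 31, leaves it about the same in 36 and raises it in 33: this step is one of the 31 with the lower barrier; in SMD acetonitrile lowers this step's barrier.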